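`N[C:3](=O)[O:4]O.C/[CH:6]=[CH:9]/C`

Which bonds have to be made and broken among C3, O4, C6 and C9 in `N[C:3](=O)[O:4]O.C/[CH:6]=[CH:9]/C>>C[C@H:6]([C:3](N)=O)[C@H:9](C)[O:4]O`? Sorted by what happens to the bonds, this step stands with steps that start from two molecules, from a public data set, recomputed alike, in which likewise a carbon-carbon bond forms, a carbon-oxygen bond forms, a carbon-oxygen bond breaks and a carbon-carbon double bond becomes a single bond. For the class it counts which bonds change and which of them share an atom, nothing else in the molecules; no member has more than 10 non-hydrogen atoms.

What are the two molecules? One, `N[C:3](=O)[O:4]O`, is built round the carbonyl carbon C3, which bears an amino group, its carbonyl oxygen and O4. O4 carries a hydroxyl group, and the two oxygens form a peroxide link. The other, `C/[CH:6]=[CH:9]/C`, is an open-chain alkene of four carbons. C6 and C9 are joined by its double bond, each bears one hydrogen and one methyl group, and the two methyl groups are drawn trans.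

Which bonds change, and between which atoms? C6-C3 forms and C9-O4 forms. C3-O4 breaks. C9-C6 drops to a single bond. The two alkene carbons share out the partners of the broken bond: C6 takes C3 and C9 takes O4. At the saddle point the reacting atoms form a ring of four atoms.

What is new in the product, `C[C@H:9]([O:4]O)[C@H:6](C)[C:3](N)=O`? C6 bears the amide group built on C3, and C9 bears the hydroperoxy group through O4. C6 and C9 are drawn as adjacent stereocentres.

How high is the barrier for this change of bonds at C3, O4, C6 and C9?

Counted from the separated molecules: electronic energies, gas phase, geometries from B3LYP-D3(BJ)/def2-SVP throughout. This step's barrier is 57.2 kcal/mol at M06-2X/def2-TZVP and 54.7 kcal/mol at ωB97M-V/def2-TZVP: it moves by -2.5 kcal/mol. Among the 179 steps of its class computed alike the median move is -2.8 kcal/mol; between -4.1 kcal/mol and -1.7 kcal/mol lie eight of ten: this step lies inside that span. For a next step computed alike expect the barrier at ωB97M-V/def2-TZVP within 1.3 kcal/mol of its barrier at M06-2X/def2-TZVP plus the class's median: it held in eight of ten or more of these steps. If nothing is added, this step's barrier at M06-2X/def2-TZVP is 2.5 kcal/mol off the one at ωB97M-V/def2-TZVP; once the median is added the distance is 0.3 kcal/mol (the sum: 54.4 kcal/mol): within the allowance. This step is one of the 179 steps counted.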